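`C/[CH:8]=[CH:9]\Br.Fc1c(F)c(F)c([C:7](=[O:5])[O:10][OH:3])c(F)c1F`

How does an oxygen of this peracid get onto the double bond that carries the bromine, and what does the step cost?

Begin with what sits on the reacting atoms. C8 carries a methyl group and C9 carries the bromine, and these two carbons share the double bond. In the peracid, the pentafluorophenyl ring sits on C7, which holds O5 as its doubly bonded oxygen and O10 as its singly bonded one. O10 is joined to O3, and O3 carries H3. Here is the step as drawn: `C/[CH:8]=[CH:9]\Br.Fc1c(F)c(F)c([C:7](=[O:5])[O:10][OH:3])c(F)c1F>>C[C@H:8]1[C@@H:9](Br)[O:3]1.Fc1c(F)c(F)c([C:7]([OH:5])=[O:10])c(F)c1F`. The step drawn here, read from left to right, is an epoxidation of an alkene by a peracid (the Prilezhaev reaction).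

Read across the arrow, C8-O3, C9-O3 and H3-O5 form, while O3-O10 and O3-H3 break. In the drawing, C8-C9 drops to a single bond, O10-C7 rises to a double bond and C7-O5 drops to a single bond.

What would one expect from the structures alone? The forecaster reasoned that the bromine on C9 would make the double bond a poorer nucleophile and raise the barrier. It reasoned that the pentafluorophenyl ring would make O3 a better electrophile and lower the barrier. The forecaster concluded that the two effects would balance each other. The forecaster judged that the deactivated alkene would place the transition state centrally. It reasoned that the hydrogen would stay on O3 through the saddle point, and that C8-O3 would change ahead of O3-H3. The forecaster expected a single transition state with no intermediate, so a path in one stage.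

Now the calculation: here the level is B3LYP-D3(BJ)/def2-SVP in the gas phase, energies are told in electronic energy and a barrier is measured from the complex of the two partners, save where something else is named. Also, the bond orders are of Wiberg's kind, in the IAO basis and the charges are IAO charges.

Take O3 with C8, C9, O10 and H3 in view: the point at 23% of the stretch of the path in which the bonds change has an electronic energy at B3LYP-D3(BJ)/def2-SVP in the gas phase of 20.7 kcal/mol above the complex of the two partners, with 2.09 Å for C8-O3 (bond order 0.23), 2.31 Å for C9-O3 (0.17), 1.70 Å for H3-O5 (0.12), 1.00 Å for O3-H3 (0.74), 1.74 Å for O3-O10 (0.64).

Where does the transition state lie? The transition state is reached at 34% of the stretch of the path in which the bonds change. As for its place on the way, the blind forecast that the transition state would be central does not hold: the several forming and breaking bonds have made 26% of their change in bond order at the transition state, on average: by that measure (under 40% early, over 60% late) it is early; where it lies on the way, in per cent of the stretch, is another measure.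

How high is that saddle? The calculation gives a 29.8 kcal/mol barrier at ωB97M-V/def2-TZVP//B3LYP-D3(BJ)/def2-SVP in the gas phase, in electronic energy, above the complex of the two partners. The path's own surface shows a 21.9 kcal/mol barrier at B3LYP-D3(BJ)/def2-SVP in the gas phase, in electronic energy, above the complex of the two partners. The blind forecast of 16.0 kcal/mol for the barrier in electronic energy above the complex of the two partners at B3LYP-D3(BJ)/def2-SVP in the gas phase came out 5.9 kcal/mol too low. The blind forecast that the path would run in one stage holds: the path runs in one stage.

Do the bonds change together or one after the other? The forecast that C8-O3 would change before O3-H3 along the path holds: along the path C8-O3 changes before O3-H3. Along the path C9-O3 lags behind C8-O3, and along the path O3-O10 changes before O3-H3. Along the path O3-H3 and H3-O5 change together. In figures, C8-O3 reaches half of its change at 42% of the stretch of the path in which the bonds change, and O3-H3 reaches half of its change at 83% of that stretch.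

Now watch H3 between O3 and O5: the point at 76% of the stretch of the path in which the bonds change has an electronic energy at B3LYP-D3(BJ)/def2-SVP in the gas phase of 3.6 kcal/mol above the complex of the two partners, with 1.53 Å for C8-O3 (bond order 0.82), 1.86 Å for C9-O3 (0.59), 1.49 Å for H3-O5 (0.28), 1.12 Å for O3-H3 (0.57), 2.22 Å for O3-O10 (0.09).

At 76% of that stretch the path is not yet at its end: the energy there lies 56.1 kcal/mol above the minimum at the product end of the path. The whole step has a reaction energy of -52.5 kcal/mol at B3LYP-D3(BJ)/def2-SVP in the gas phase, in electronic energy, between the minima at the two ends of the path.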